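The bonds to make and break are all in the labels of `CC(=O)O[C:9]1=[CH:8][C@H:3](C)[S:1](=O)(=O)[CH2:7]1>>CC(=O)O[C:9](/[CH:8]=[CH:3]/C)=[CH2:7].O=[S:1]=O`. C3-S1 and C7-S1 break. C3-C8 rises to a double bond, C9-C7 rises to a double bond, and C8-C9 drops to a single bond. Worth noting for later: no bond forms between atoms that were unbonded, since every carbon-carbon link of the product already stands in the ring.

Now the starting structure. It is a five-membered ring, and going round it from sulfur the atoms run S1, C3, C8, C9, C7 and back to S1. S1 is a sulfone sulfur with two doubly bound oxygens. C8 and C9 share the one carbon-carbon double bond of the ring. C9 carries the acetate group through its oxygen, and C8 carries one hydrogen. C3 carries a methyl group and a hydrogen, and it is the stereocentre. C7 is a plain methylene.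

Next, the electron bookkeeping. Take S1 out with both its oxygens and the ring is gone, leaving the four carbons as an open chain in the sequence C7, C9, C8, C3. C3 and C7 each have one valence open where sulfur was. C8 and C9 each give one up from their double bond, so the single double bond of the ring becomes two, one at each end of that four-carbon unit.

The organic product is the diene `[CH2:7]=[C:9](/[CH:8]=[CH:3]/C)OC(C)=O`. Sulfur leaves as sulfur dioxide, `O=S=O`. The acetate group stays on C9 and the methyl group stays on C3, and none of their bonds appear among the changes. The stereocentre at C3 is absent from the product, where C3 is a doubly bound carbon. That double bond is drawn trans, with the methyl group and C9 on opposite sides, and C7 ends as a terminal methylene. Everything is neutral as drawn on both sides. One ring gives two molecules, in one step through one saddle point.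

Each number in a solvent rests on single points at the gas-phase geometries, in electronic energy at B3LYP-D3(BJ)/def2-SVP, and is set against the gas phase; the barrier is counted from the minimum at the reactant end of the path; up to 0.5 kcal/mol counts as about the same. For this step the calculation gives a barrier of 19.2 kcal/mol in the gas phase. In the conductor-like model acetonitrile lowers the barrier by 0.3 kcal/mol and toluene lowers it by 0.1 kcal/mol: both count as about the same as in the gas phase. In SMD acetonitrile lowers the barrier by 0.4 kcal/mol and toluene lowers it by 0.3 kcal/mol: both count as about the same as in the gas phase. The conductor-like model and SMD lie within 0.5 kcal/mol of each other in the barrier, for each solvent. By charge is meant the IAO charge. The labelled atoms are S1 and the carbons C3, C7, C8 and C9 as drawn in the ring: C3-S1 and C7-S1 break, C3-C8 and C9-C7 rise to double bonds, and C8-C9 drops to a single bond. The labelled atoms bear 0.60 e less charge, whatever its sign, at the transition state than at the reactant end of the path. Take 100 steps computed alike whose labelled atoms bear over 0.10 e less charge, signs aside, at the transition state: acetonitrile in the conductor-like model lowers the barrier in 31 of them, leaves it about the same in 36 and raises it in 33; this step is among the 36 with about the same barrier; in SMD acetonitrile leaves this step's barrier about the same. On the same geometries the more reliable ωB97M-V/def2-TZVP gives this step a gas-phase barrier of 32.3 kcal/mol.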